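`COC(=O)[N-:8]/[N+:6](C)=[N:5]/C.C[C:3]#[C:7]C`

Two bonds have to be made, N5-C3 and N8-C7, in the step `COC(=O)[N-:8]/[N+:6](C)=[N:5]/C.C[C:3]#[C:7]C>>COC(=O)[N:8]1[N:6](C)[N:5](C)[C:3](C)=[C:7]1C`. No bond has to break outright, and a sceptic checks that claim against the drawing. On the right-hand side N5 is still bonded to N6, N6 is still bonded to N8, and C3 is still bonded to C7. N5-N6 is double on the left and drops to a single bond. C3-C7 is triple in `CC#CC` and stands as a double bond in `COC(=O)N1C(C)=C(C)N(C)N1C`. The step drawn here, read from left to right, is a 1,3-dipolar cycloaddition of an azimine to an alkyne.

Now the substituents, one atom at a time. N5 and N8 are the two ends of a chain of three nitrogens, with N6 in the middle. N5 carries a methyl group. N6 carries a methyl group and the formal positive charge. N8 carries the ester group and the formal negative charge. C3 and C7 are the two ends of the triple bond, and each carries one methyl group. The drawn product has a ring of five atoms, and both formal charges are gone from it.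

The drawing carries no distances and no heights. Those have to come from the calculation, and its terms come now. What follows is electronic energy at B3LYP-D3(BJ)/def2-SVP in the gas phase wherever nothing else is named, with each barrier counted from the complex of the two partners. Also, bond orders are Wiberg bond orders in the IAO basis.

The atoms to watch are N5 and C3, then N8 and C7. How far apart do they stand near the start of the stretch in which these bonds change? At 4% of the stretch of the path in which the bonds change the electronic energy at B3LYP-D3(BJ)/def2-SVP in the gas phase is 9.0 kcal/mol above the complex of the two partners, with N5-C3 at 2.62 Å (bond order 0.06), N8-C7 at 2.58 Å (0.06).

And the transition state: where on that stretch does it lie? The transition state comes at 43% of the stretch of the path in which the bonds change. How high does it stand? The climb comes out as a 17.4 kcal/mol barrier in electronic energy above the complex of the two partners at B3LYP-D3(BJ)/def2-SVP in the gas phase. Beside it stands a 22.2 kcal/mol barrier in electronic energy above the complex of the two partners at ωB97M-V/def2-TZVP//B3LYP-D3(BJ)/def2-SVP in the gas phase.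

A position along a stretch is one measure, and a sceptic asks for another. How far have the two forming bonds got at that saddle point, counted in bond order? The two forming bonds have made 31% of their change in bond order at the transition state, on average: by that measure (under 40% early, over 60% late) it is early; where it lies on the way, in per cent of the stretch, is another measure. The path has a single stage.

One point on the far side is still owed, with the same two atom pairs under scrutiny. What do N5-C3 and N8-C7 show near the far end of the stretch? At 97% of the stretch of the path in which the bonds change the electronic energy at B3LYP-D3(BJ)/def2-SVP in the gas phase is 29.3 kcal/mol below the complex of the two partners, with N5-C3 at 1.48 Å (bond order 1.02), N8-C7 at 1.61 Å (0.90). Check again: the point at 97% of that stretch is not the path's end: its energy stands 18.8 kcal/mol above the minimum at the product end of the path. The calculation gives a reaction energy in electronic energy between the minima at the two ends of the path at B3LYP-D3(BJ)/def2-SVP in the gas phase that comes to -48.1 kcal/mol.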